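What happens between this alcohol and this imine, atom by atom, and how high is the barrier of that step?

Let us begin with the groups on the reacting atoms, as the drawing has them: `FC(F)[CH2:3][OH:9].CC/[CH:6]=[N:1]/c1ccccc1>>FC(F)[CH:3]=[O:9].CC[CH2:6][NH:1]c1ccccc1`.

The step drawn here, read from left to right, is an uncatalysed transfer of two hydrogens from an alcohol to an imine.

On the alcohol, C3 is a methylene carbon. It bears O9, and O9 carries H9. Besides O9, C3 holds H3 and a second hydrogen, and its carbon neighbour is a difluoromethyl group, with two fluorines and one hydrogen. On the imine, C6 carries an ethyl group and one hydrogen, and it is joined by a double bond to N1. N1 carries a phenyl group and has no hydrogen of its own.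

Now the bonds. The alcohol gives up two hydrogens from two different atoms: H3-C3 breaks, and O9-H9 breaks. The imine takes them up at both ends of its double bond: H3-C6 forms, and H9-N1 forms. The hydrogen that left carbon ends on carbon, and the hydrogen that left oxygen ends on nitrogen. Between the heavy atoms, C3-O9 rises to a double bond and C6-N1 drops to a single bond.

The products are new at these four atoms. C3 is now an aldehyde carbon, with O9 as its carbonyl oxygen. C6 is a methylene carbon, and N1 is the nitrogen of a secondary amine, with the former H9 as its new hydrogen.

The two barriers told here count from the separated molecules; in this class two molecules meet at the saddle point; all at B3LYP-D3(BJ)/def2-SVP, geometries and harmonic frequencies too, as ideal gases at 298.15 K and 1 atm each. A free energy of activation holds more than the electronic barrier: the changes in zero-point energy and thermal enthalpy, and the entropy change times minus the temperature. A correction of +11.2 kcal/mol leads from this step's barrier of 17.3 kcal/mol in electronic energy to 28.5 kcal/mol in free energy. At the saddle point the two partners travel and tumble as one body; the free motion that is lost shows in the entropy term, +13.4 kcal/mol by itself. The class is counted over 188 steps: their median correction is +10.3 kcal/mol, and four in five of them fall between +9.7 kcal/mol and +11.9 kcal/mol; the step told here lies inside that range. Add 10.3 kcal/mol to a further step's electronic barrier to estimate its barrier in free energy; of the class's counted steps at least four in five lay within the margin, 1.6 kcal/mol. Tried on this step: 17.3 kcal/mol and 10.3 kcal/mol add up to 27.6 kcal/mol; the calculation gives 28.5 kcal/mol: 0.9 kcal/mol off, inside the margin. B3LYP-D3(BJ)/def2-SVP puts this step's electronic barrier too low: on the same geometries ωB97M-V/def2-TZVP gives 28.6 kcal/mol.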